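At the reactant end of the path, before any bond has started to change, two separate molecules stand on the left of the arrow, and the step as drawn reads `C/[N+:3]([CH2-:8])=[CH:2]/C#N.CO[CH:1]=[CH2:4]>>CO[C@H:1]1[C@@H:2](C#N)[N:3](C)[CH2:8][CH2:4]1`. The step drawn here, read from left to right, is a 1,3-dipolar cycloaddition of an azomethine ylide to an alkene.

The ylide is `[CH2-:8]/[N+:3](C)=[CH:2]\C#N`. Its three-atom core runs from C8 through N3 to C2. C8 is a methylene end and carries the formal negative charge. N3 carries the formal positive charge and bears a methyl group, which takes no part in the bond changes. C2 is joined to N3 by the double bond as drawn, and it bears one hydrogen and the cyano group. The reacting atoms of the ylide are therefore two carbons of different kinds: one with two hydrogens and no further group, the other with the nitrile carbon directly attached.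

The alkene is `[CH2:4]=[CH:1]OC`, methyl vinyl ether. Its double bond joins C1 to C4. C1 bears one hydrogen and the methoxy group, attached through oxygen, while C4 is a methylene end with no substituent. Each partner thus brings one substituted carbon and one methylene end to the step.

Two bonds form. C2-C1 is the new bond between the carbon bearing the cyano group and the carbon bearing the methoxy group. C8-C4 is the new bond between the two methylene ends. No bond breaks as drawn. C1-C4 drops to a single bond, and so does C2-N3.

The product is `CO[C@@H:1]1[CH2:4][CH2:8][N:3](C)[C@@H:2]1C#N`, a pyrrolidine, whose five-membered ring runs through C1, C2, N3, C8 and C4. N3 keeps its methyl group and now stands in the ring as a neutral amine nitrogen, and the formal charges of the ylide are gone. C2 lies next to N3 and keeps the cyano group. C1 lies next to C2 and keeps the methoxy group, so the two substituents end up on adjacent ring carbons. C8 and C4 are the two neighbouring ring methylenes. C1 and C2 are stereocentres in the product as drawn, each with one hydrogen.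

The saddle point of this step has the exo shape.

Energies are electronic, at B3LYP-D3(BJ)/def2-SVP in the gas phase, counted from the complex of the two partners; how far a bond has come means the share made of its change in Wiberg bond order between the path's two ends. The barrier comes to 7.9 kcal/mol, the reaction energy to -44.8 kcal/mol. The saddle point has C2-C1 at 2.71 Å (bond order 0.20) and C8-C4 at 2.14 Å (bond order 0.41). There the two forming bonds have come 30% of their way on the mean; in its class, 258 steps computed alike, the median is 27% and eight of ten lie between 20% and 30%: this step lies at the upper edge of that span, within a point of its end. Halved at the median of their reaction energies, -43.0 kcal/mol, these steps show a median of 26% at the saddle points of the more downhill half and of 27% in the other half: within a point of each other: in this class the two halves do not part; this step is of the more downhill half. Over 87 classes computed alike the classes' saddle points lie at a median of 27% in the most downhill third of the classes, by their median reaction energies (-107.9 kcal/mol to -31.5 kcal/mol), of 39% in the middle third and of 51% in the third at the uphill end (-9.5 kcal/mol to +39.7 kcal/mol); this step's class, at -43.0 kcal/mol, stands in the first third; for related steps textbooks know this direction, the more downhill the earlier the saddle point, as the Hammond postulate. A next step of this step's class has 7 points to allow for around the class's median: eight of ten or more of its steps keep within that. On the same geometries the more reliable ωB97M-V/def2-TZVP puts this step's reaction energy about 7 kcal/mol lower than B3LYP-D3(BJ)/def2-SVP does, which would make it about -52 kcal/mol. At ωB97M-V/def2-TZVP the median reaction energy for this step's class would be about -52 kcal/mol in place of -43.0 kcal/mol.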